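A: Start with the drawing: `FC(F)(F)[CH2:9][C:1][Cl:8]>>FC(F)(F)/[CH:9]=[CH:1]\[Cl:8]`.

B: What sits on the reacting atoms?

A: C1 has two neighbours as drawn, C9 and Cl8. C9 carries the trifluoromethyl group and two hydrogens, one of them H9. So the chlorine sits on one reacting carbon and the trifluoromethyl group on the other.

B: And the other end of the arrow?

A: The other end is `FC(F)(F)/[CH:9]=[CH:1]\[Cl:8]`. There C1 carries Cl8 and the former H9, and C9 carries the trifluoromethyl group and one hydrogen. The H9-C1 bond forms, the H9-C9 bond breaks, and C9-C1 rises to a double bond.

As drawn, from left to right, this step is a 1,2-shift of hydrogen in a singlet carbene.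

B: Then two questions are open. How high is the saddle point of this step? And is "the barrier" one number or several, once the kind of energy changes?

A: The convention comes first: unless something else is named, an energy here is an electronic energy at ωB97M-V/def2-TZVP on geometries from B3LYP-D3(BJ)/def2-SVP in the gas phase, and a barrier is counted from the minimum at the reactant end of the path. On that footing the step faces a 16.0 kcal/mol barrier in electronic energy above the minimum at the reactant end of the path at ωB97M-V/def2-TZVP//B3LYP-D3(BJ)/def2-SVP in the gas phase.

B: That is the bare electronic energy. What happens with the zero-point energy added?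

A: The saddle point then stands at a 14.1 kcal/mol barrier in electronic energy with zero-point energy above the minimum at the reactant end of the path at ωB97M-V/def2-TZVP//B3LYP-D3(BJ)/def2-SVP in the gas phase.

B: And the correction taken by itself?

A: Going from electronic energy to electronic energy with zero-point energy at B3LYP-D3(BJ)/def2-SVP in the gas phase lowers the barrier, counted from the minimum at the reactant end of the path, by 1.9 kcal/mol.

B: What exactly is the enthalpy of activation?

A: It is the heat taken up at constant pressure on going from the reactant to the transition state.

B: What value does this step have?

A: The calculation places it at a 13.8 kcal/mol barrier in enthalpy above the minimum at the reactant end of the path at ωB97M-V/def2-TZVP//B3LYP-D3(BJ)/def2-SVP in the gas phase.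

B: And in free energy, with every mode treated as harmonic?

A: That treatment brings a 14.3 kcal/mol barrier in free energy (harmonic, 1 atm) above the minimum at the reactant end of the path at ωB97M-V/def2-TZVP//B3LYP-D3(BJ)/def2-SVP in the gas phase.

B: How does that correction look by itself?

A: Going from electronic energy to free energy (harmonic, 1 atm) at B3LYP-D3(BJ)/def2-SVP in the gas phase lowers the barrier, counted from the minimum at the reactant end of the path, by 1.7 kcal/mol.

B: What about the low modes?

A: Handling them after Grimme yields a 14.3 kcal/mol barrier in free energy (low modes after Grimme, 1 atm) above the minimum at the reactant end of the path at ωB97M-V/def2-TZVP//B3LYP-D3(BJ)/def2-SVP in the gas phase.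

B: And a change of standard state?

A: With harmonic modes the step has a 14.3 kcal/mol barrier in free energy (harmonic, 1 M) above the minimum at the reactant end of the path at ωB97M-V/def2-TZVP//B3LYP-D3(BJ)/def2-SVP in the gas phase. With the Grimme treatment it has a 14.3 kcal/mol barrier in free energy (low modes after Grimme, 1 M) above the minimum at the reactant end of the path at ωB97M-V/def2-TZVP//B3LYP-D3(BJ)/def2-SVP in the gas phase.

B: Where does the step lead, once H9 has reached C1?

A: The path has a reaction energy of -59.4 kcal/mol in electronic energy between the minima at the two ends of the path at B3LYP-D3(BJ)/def2-SVP in the gas phase. The step has a reaction energy of -56.3 kcal/mol in electronic energy between the minima at the two ends of the path at ωB97M-V/def2-TZVP//B3LYP-D3(BJ)/def2-SVP in the gas phase.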